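`C[C:5](=[CH:6]\O)/[C:2](C)=[CH:3]/N`

Four carbons carry all the change in this step: C6, C5, C2 and C3, and at the saddle point these reacting atoms form a ring of four. The starting material is the open chain `C[C:5](=[CH:6]\O)/[C:2](C)=[CH:3]/N`. C6 bears the hydroxyl group and C3 bears the amino group; C5 and C2, in the middle of the chain, each carry a methyl group. The product is `C[C:5]1=[C:2](C)[CH:3](N)[CH:6]1O`, with the same groups on the same atoms.

Reading the two drawings side by side tells what must happen. C6-C3 forms, and that joins the two ends of the chain. C5-C6 drops to a single bond. C2-C3 drops to a single bond as well. C5-C2 rises to a double bond. Nothing leaves the molecule and nothing is added to it.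

What a chemist wants to know next is plain enough. How high is the climb to that saddle point? Where does the product lie against the open chain? And how much do both answers move when the same geometries are handed to another functional with another basis set?

One convention comes before any energy: the level is B3LYP-D3(BJ)/def2-SVP in the gas phase and the energies are given in electronic energy, unless something else is named; a barrier is counted from the minimum at the reactant end of the path. For the climb the calculation gives a 31.3 kcal/mol barrier in electronic energy above the minimum at the reactant end of the path at B3LYP-D3(BJ)/def2-SVP in the gas phase. For the other end of the path it gives a reaction energy of 11.4 kcal/mol in electronic energy between the minima at the two ends of the path at B3LYP-D3(BJ)/def2-SVP in the gas phase.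

Now the second functional. Here the calculation gives a 32.7 kcal/mol barrier in electronic energy above the minimum at the reactant end of the path at M06-2X/def2-TZVP//B3LYP-D3(BJ)/def2-SVP in the gas phase. Set against the geometry's own level, going from B3LYP-D3(BJ)/def2-SVP to M06-2X/def2-TZVP//B3LYP-D3(BJ)/def2-SVP, in electronic energy in the gas phase, raises the barrier, counted from the minimum at the reactant end of the path, by 1.4 kcal/mol. The product end comes out with a reaction energy of 9.0 kcal/mol in electronic energy between the minima at the two ends of the path at M06-2X/def2-TZVP//B3LYP-D3(BJ)/def2-SVP in the gas phase.

Then the third functional. The calculation gives a 31.5 kcal/mol barrier in electronic energy above the minimum at the reactant end of the path at ωB97M-V/def2-TZVP//B3LYP-D3(BJ)/def2-SVP in the gas phase, and for the product end a reaction energy of 6.8 kcal/mol in electronic energy between the minima at the two ends of the path at ωB97M-V/def2-TZVP//B3LYP-D3(BJ)/def2-SVP in the gas phase. As for the shift, going from B3LYP-D3(BJ)/def2-SVP to ωB97M-V/def2-TZVP//B3LYP-D3(BJ)/def2-SVP, in electronic energy in the gas phase, moves the barrier, counted from the minimum at the reactant end of the path, by 0.3 kcal/mol, which counts as about the same.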